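The reaction `CC(=O)[C:3]#[N+:1][O-:2].CC(C)[C:6]#[CH:5]>>CC(=O)[c:3]1[n:1][o:2][cH:5][c:6]1C(C)C` has an acetyl group on C3 and an isopropyl group on C6. In the acetyl group, a ketone carbonyl carbon carrying a methyl group is joined directly to C3. C3 is the carbon end of a nitrile oxide: it is triply bonded to the positively charged N1, and N1 is singly bonded to the negatively charged O2. The partner is a terminal alkyne, in which C6 is triply bonded to C5 and C5 carries one hydrogen. The two molecules join at both ends of the three-atom unit made up of C3, N1 and O2. C3-C6 forms between the two substituted carbons, and O2-C5 forms between the oxygen and the hydrogen-bearing carbon of the alkyne. C3-N1 drops to a double bond, and C6-C5 drops to a double bond. The product is a neutral molecule whose new ring has five atoms: three carbons, one nitrogen and one oxygen. O2 now bears a bond to carbon in place of its negative charge, and N1 no longer bears a positive charge.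

For this reaction's class there is a card (the numbers of one class's reactions, counted together), made from 47 reactions that we computed ourselves; as drawn, each is a 1,3-dipolar cycloaddition of a nitrile oxide to an alkyne; these reactions all pair a nitrile oxide with a terminal alkyne; for each the path counted is the one that bonds the substituted carbon of the alkyne to the carbon end of the dipole. All energies here are electronic, at ωB97M-V/def2-TZVP//B3LYP-D3(BJ)/def2-SVP in the gas phase, and a barrier is measured from the separated molecules. 14.2 kcal/mol is the card's median barrier, and 10.7 kcal/mol to 16.7 kcal/mol holds eight of ten of its barriers. Tried on its own members, each left out in turn, the median of the others misses the calculated barrier by 1.9 kcal/mol on the mean; 66% of these estimates lie within two kcal/mol. This reaction's own estimate, made without it, is 14.4 kcal/mol. Calculated, this reaction's barrier is 13.1 kcal/mol. The range of eight in ten of the card's barriers has this one inside it. The estimate missed by 1.3 kcal/mol, too high; that is smaller than the card's mean error of 1.9 kcal/mol. At the saddle point, in eight of ten of the card's reactions C3-C6 measures between 2.20 Å and 2.29 Å; the card's estimate is 2.25 Å, the calculated length 2.26 Å; in eight of ten of the card's reactions O2-C5 measures between 2.26 Å and 2.39 Å; the card's estimate is 2.32 Å, the calculated length 2.38 Å.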